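Look at the four carbons that react in this pair of molecules and at the groups they carry. In methylketene, `C[CH:3]=[C:1]=O`, C3 bears a methyl group and one hydrogen, and its neighbour C1 bears the oxygen and no other group. In isopropylketene, `CC(C)[CH:8]=[C:5]=O`, C8 bears an isopropyl group and one hydrogen, and its neighbour C5 bears the oxygen and no other group. The isopropyl group is attached to C8 through its central carbon, which holds two methyl groups. Each molecule is a short chain of the same kind: a substituted carbon, double-bonded to a central carbon, which is double-bonded to an oxygen. The substituents therefore sit on the end carbons C3 and C8, one group on each, and they stand next to the central carbons C1 and C5.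

Two bonds form as the molecules join. C3-C5 forms, tying the methyl-bearing carbon of one ketene to the central carbon of the other, and C1-C8 forms, tying the isopropyl-bearing carbon to the central carbon of the methylketene. In the same step, C3-C1 drops to a single bond and C8-C5 drops to a single bond.

The product, `CC(C)[C@@H:8]1[C:1](=O)[C@@H:3](C)[C:5]1=O`, is a four-membered ring of carbon atoms with two ketone groups. Going round the ring, one meets C8, C1, C3 and C5, and then C8 again. C1 and C5 are the ketone carbons, and each still holds the oxygen it started with. The methyl group stays on C3 and the isopropyl group stays on C8, and each of these ring carbons keeps its one hydrogen. Each of them lies between the two ketone carbons. Every atom of both ketenes ends up in this one product.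

This reaction's class has a card, which rests on 40 reactions of our own computing; each is, as drawn, a [2+2] cycloaddition of two ketenes to a cyclobutane-1,3-dione, and has a path that joins its two ends; all of them pair two ketenes with at most one group each. Energies are electronic energies at ωB97M-V/def2-TZVP//B3LYP-D3(BJ)/def2-SVP in the gas phase; a barrier counts from the separated molecules. From 8.6 kcal/mol to 20.6 kcal/mol run the middle eight tenths of the card's barriers; the median of all is 16.1 kcal/mol. The card's test on itself: each member is left out in turn and given the median of the others; the mean absolute error is 4.3 kcal/mol, and 25% of the estimates lie within two kcal/mol. For this reaction the estimate, the median of the other members, is 15.8 kcal/mol. Calculated, the barrier is 18.4 kcal/mol. That lies inside the span of the card's middle eight tenths. The estimate came out 2.6 kcal/mol too low, a miss smaller than the card's mean error of 4.3 kcal/mol. At the saddle point, for C3-C5 eight of ten of the card's reactions have 1.70 Å to 1.91 Å, the card estimates 1.76 Å, and the calculation gives 1.71 Å; for C1-C8 eight of ten of the card's reactions have 2.57 Å to 2.84 Å, the card estimates 2.71 Å, and the calculation gives 2.69 Å. As judged by how far its bonds have changed, the saddle point is central.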